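The methyl member: `Clc1ccc([C:9]#[N+:3][S-:6])cc1.C[C:2]#[CH:7]>>C[c:2]1[c:9](-c2ccc(Cl)cc2)[n:3][s:6][cH:7]1`. The chloro member: `Clc1ccc([C:9]#[N+:3][S-:6])cc1.Cl[C:2]#[CH:7]>>Clc1ccc(-[c:9]2[n:3][s:6][cH:7][c:2]2Cl)cc1`. Read from left to right, both reactions drawn here are of one class: each is a 1,3-dipolar cycloaddition of a nitrile sulfide to an alkyne.

Both members share the same nitrile sulfide, a linear chain of C9, N3 and S6 with a triple bond between C9 and N3, a positive charge on N3 and a negative charge on S6. C9 carries a para-chlorophenyl ring, and this ring is the same in both members. The partner in each member is a terminal alkyne, with a triple bond between C2 and C7 and a hydrogen on C7. Two bonds form in both members: C9-C2 joins the carbon of the nitrile sulfide to the substituted alkyne carbon, and S6-C7 joins the sulfur to the terminal alkyne carbon. No bond breaks as drawn. C9-N3 and C2-C7, triple bonds in the reactants, stand as ring bonds in the products. The one group that is changed sits on C2, an atom that takes up a new bond: it is a methyl group in the methyl member and a chlorine atom in the chloro member. Each product is an isothiazole, a five-membered ring of sulfur, nitrogen and three carbons. Its atoms run S6, N3, C9, C2, C7, with the para-chlorophenyl ring on C9 and the hydrogen on C7.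

At 1.0 kcal/mol or less a gap counts as too close to call; both kinds of energy are computed on one set of geometries, optimised at B3LYP-D3(BJ)/def2-SVP, with the harmonic frequencies from there; the level B3LYP-D3(BJ)/def2-SVP and the gas phase apply to every barrier here; both members' barriers are counted from the separated molecules; for the free energies every molecule counts as an ideal gas at 1 atm and 298.15 K; the free energy, unlike the electronic energy, counts that two separate molecules give up free motion to reach one saddle point. The barriers in electronic energy are 9.9 kcal/mol for the methyl member and 8.4 kcal/mol for the chloro member; between the two lies a gap of 1.5 kcal/mol, the chloro member being the lower. In free energy, the methyl member has a barrier of 21.2 kcal/mol and the chloro member one of 18.9 kcal/mol: the chloro member has the lower barrier, by 2.3 kcal/mol. From electronic energy to free energy the methyl member's barrier moves by +11.3 kcal/mol and the chloro member's by +10.5 kcal/mol; taken as the chloro member's barrier less the methyl member's, the gap is -1.5 kcal/mol in electronic energy and -2.3 kcal/mol in free energy, a move of 0.8 kcal/mol. Over 312 counted pairs, made of 247 reactions of this class, a barrier's move has a median size of 11.5 kcal/mol, a gap's move one of 0.4 kcal/mol, and eight of ten gaps move by no more than 1.0 kcal/mol; counted over the 99 pairs whose gap is called in electronic energy: the same order in free energy in 73, the other order in none, too close to call in 26; the count takes in this pair too. If a further pair of this class is in question, the gap in free energy is usually found within 1.0 kcal/mol of the gap in electronic energy; against a gap's 0.4 kcal/mol, a barrier's own median move is 11.5 kcal/mol: twice as much or more; the 1.0 kcal/mol comes from the spread of the gaps' moves and says nothing of the error of the harmonic treatment. The gap of this pair moves by 0.8 kcal/mol, which lies within the 1.0 kcal/mol that covers eight cases of ten; the chloro member has the lower barrier in electronic energy and in free energy alike: the order holds.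

How often such an estimate holds was counted on some computed cases of the class; for further cases it may hold less often.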